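`[CH2:8]=[O+:7][O-:1].C1CC1[CH:2]=[CH2:9]>>C1CC1[C@H:2]1[O:1][O:7][CH2:8][CH2:9]1`

`[CH2:8]=[O+:7][O-:1].N#Cc1ccc([CH:2]=[CH2:9])cc1>>N#Cc1ccc([C@H:2]2[O:1][O:7][CH2:8][CH2:9]2)cc1`

The pair shown is made of two reactions of a single class: each time, from left to right as drawn, a 1,3-dipolar cycloaddition of a carbonyl oxide to an alkene.

One change separates the cyclopropyl member from the 4-cyanophenyl member: the group on C2, a cyclopropyl ring in the cyclopropyl member and a 4-cyanophenyl ring in the 4-cyanophenyl member. Left-hand side, both members: two molecules. One is the carbonyl oxide, with C8 double-bonded to O7, a formal plus charge on O7 and a formal minus charge on O1. The other is the alkene, with C2 double-bonded to C9; C9 is a bare methylene end and C2 carries the group. Right-hand side, both members: one neutral molecule built on a five-membered ring. That ring runs C2, O1, O7, C8, C9 and back to C2. New on the right-hand side: the bonds C8-C9 and O1-C2. No bond is gone outright: C8-O7 drops to a single bond, C9-C2 drops to a single bond, and the formal charges on O7 and O1 are gone. Where the group sits: directly on C2, an atom whose bonds change, on both sides of each reaction. The cyano group of the 4-cyanophenyl member stands at the para position of the benzene ring, counted from the carbon joined to C2.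

A difference of 1.0 kcal/mol or less is too close to call; above that, the lower reaction energy is the more negative or less positive one; at neither level is a structure relaxed again: reactants and products stand as optimised at B3LYP-D3(BJ)/def2-SVP; both reaction energies are defined alike: the difference between the separate, relaxed molecules of the two sides, with the left-hand side subtracted; neither the kind of energy nor the medium changes: each number is an electronic reaction energy in the gas phase.

At M06-2X/def2-TZVP the cyclopropyl member shows a reaction energy of -72.2 kcal/mol, the 4-cyanophenyl member one of -70.2 kcal/mol, so that the cyclopropyl member lies 2.0 kcal/mol lower.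

The cyclopropyl member has a reaction energy of -72.0 kcal/mol at ωB97M-V/def2-TZVP, the 4-cyanophenyl member one of -70.4 kcal/mol; the two differ by 1.6 kcal/mol, with the cyclopropyl member the lower.

Run the 4-cyanophenyl member's reaction forwards and the cyclopropyl member's backwards, on paper: the energy of that exchange is the 4-cyanophenyl member's reaction energy less the cyclopropyl member's.

The shifts from M06-2X/def2-TZVP to ωB97M-V/def2-TZVP are +0.2 kcal/mol (the cyclopropyl member) and -0.2 kcal/mol (the 4-cyanophenyl member); the difference reads +2.0 kcal/mol at M06-2X/def2-TZVP and +1.6 kcal/mol at ωB97M-V/def2-TZVP and so changes by 0.4 kcal/mol.

From 175 reactions of this class 196 pairs were formed and counted: by size, reaction energies shift by 0.3 kcal/mol in the median and differences change by 0.3 kcal/mol; eight in ten differences change by no more than 0.5 kcal/mol; for the 128 pairs that can be ranked at M06-2X/def2-TZVP, the ranking at ωB97M-V/def2-TZVP is the same in 121, reversed in none and too close to call in 7; this pair is one of the pairs counted for the class.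

In the case of one more pair from this class, the difference at ωB97M-V/def2-TZVP can be put equal to the one at M06-2X/def2-TZVP, a rule that is off by 0.5 kcal/mol or less eight times out of ten; the lower member stays the lower in 121 of 128 pairs that can be ranked; for a single reaction energy the median shift, 0.3 kcal/mol, is not above the 0.3 kcal/mol by which a difference changes; what is measured is the change of level, not the error of either level.

The rule, applied to this pair, misses by 0.4 kcal/mol, within the 0.5 kcal/mol allowed; the ranking is the same both times: the cyclopropyl member lies lower at M06-2X/def2-TZVP and at ωB97M-V/def2-TZVP.

How often such an estimate holds was counted on some computed cases of the class; for further cases it may hold less often.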